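In `CC(C)(C)[C:2]1=[CH:4][CH2:8][CH:3]=[CH:1][CH2:9]1>>CC(C)(C)[c:2]1[cH:4][cH:8][cH:3][cH:1][cH:9]1.[H][H]`, one bond has to be made, H8-H9, and two have to be broken, H8-C8 and C9-H9. The step drawn here, read from left to right, is a loss of dihydrogen from a cyclohexa-1,4-diene to an arene. The reactant, `CC(C)(C)[C:2]1=[CH:4][CH2:8][CH:3]=[CH:1][CH2:9]1`, is a six-membered carbon ring with the atoms in the sequence C2, C4, C8, C3, C1, C9. Its two double bonds are C2-C4 and C1-C3. They are separated on each side by one saturated carbon: C8 lies between C4 and C3, and C9 lies between C1 and C2. These two saturated atoms stand opposite each other across the ring, and each is a methylene carbon bearing two hydrogens. One hydrogen of each pair reacts: H8 is lost from C8 and H9 is lost from C9, while the second hydrogen stays on its carbon. The two hydrogens leave the ring as one molecule, `[H][H]`. C4, C3 and C1 each carry one hydrogen on both sides of the equation. C2 bears no hydrogen; it carries the tert-butyl group, the sole substituent on the ring, and is bonded to the reacting carbon C9. The bond from C2 to that group is absent from the bonds that change. The product, `CC(C)(C)[c:2]1[cH:4][cH:8][cH:3][cH:1][cH:9]1`, is tert-butylbenzene, and what is new in it is the benzene ring: C8-C4, C8-C3, C2-C9 and C9-C1, single bonds in the reactant, gain double-bond character, and C4-C2 and C1-C3 give up part of theirs. C8 and C9 now bear one hydrogen each. Both barriers are electronic energies in the gas phase, counted from the reactant at its lowest located minimum, on geometries from B3LYP-D3(BJ)/def2-SVP. This step's barrier reads 45.0 kcal/mol at B3LYP-D3(BJ)/def2-SVP and 48.4 kcal/mol at ωB97M-V/def2-TZVP, a move by +3.4 kcal/mol. Eight of ten of the 73 steps of its class computed alike show a move between +3.2 kcal/mol and +4.0 kcal/mol, with a median of +3.6 kcal/mol: this step lies inside that span. What to allow for on a next step of this class computed alike: 0.4 kcal/mol around the barrier at B3LYP-D3(BJ)/def2-SVP with the class's median added, as in eight of ten or more of these steps. On this step itself 45.0 kcal/mol with the median added gives 48.6 kcal/mol, 0.2 kcal/mol from the 48.4 kcal/mol at ωB97M-V/def2-TZVP: within that allowance.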